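Student: How high is the barrier of this rearrangement, and what does that number depend on?

Tutor: Start with the drawn structure, `C/[CH:2]=[CH:5]\[CH2:4][O:1]/[CH:8]=[CH:7]/C1CCC1`. O1 links the methylene carbon C4 to the vinyl carbon C8. C2 carries a methyl group, and C7 carries a cyclobutyl ring of four carbons. To reach `C[C@H:2]([CH:5]=[CH2:4])[C@H:7](C1CCC1)[CH:8]=[O:1]`, C7-C2 forms and O1-C4 breaks. C8-O1 rises to a double bond and so does C4-C5, while C7-C8 drops to a single bond and C5-C2 does likewise. The reacting atoms form a ring of six at the transition state, in the boat shape.

What would one say from the structures alone? The forecaster reasoned that a carbonyl group replaces an enol ether linkage, so the step should release energy. It thought that the two new neighbouring substituents would trim that release slightly. For the barrier, the forecaster argued that substituents on both carbons of the new bond should push it above that of an unsubstituted ether. The forecaster expected the boat to lie above a chair, and it thought that the cis double bond would help the boat only slightly.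

Now we need an energy, and with it a convention: energies are given in electronic energy at ωB97M-V/def2-TZVP//B3LYP-D3(BJ)/def2-SVP in the gas phase, unless something else is named, and a barrier is counted from the reactant at its lowest located minimum. For the climb to the saddle point, the calculation finds a 37.7 kcal/mol barrier in electronic energy above the reactant at its lowest located minimum at ωB97M-V/def2-TZVP//B3LYP-D3(BJ)/def2-SVP in the gas phase. The blind forecast of 32.0 kcal/mol for the barrier in electronic energy above the reactant at its lowest located minimum at ωB97M-V/def2-TZVP//B3LYP-D3(BJ)/def2-SVP in the gas phase lies 5.7 kcal/mol under the calculated value. The product side comes out with a -16.6 kcal/mol reaction energy in electronic energy between the separate, relaxed molecules of the two sides at ωB97M-V/def2-TZVP//B3LYP-D3(BJ)/def2-SVP in the gas phase. On this second quantity, the blind forecast of -17.0 kcal/mol for the reaction energy in electronic energy between the separate, relaxed molecules of the two sides at ωB97M-V/def2-TZVP//B3LYP-D3(BJ)/def2-SVP in the gas phase lies 0.4 kcal/mol under the calculated value and counts as a hit.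

That barrier is one of several numbers for the same saddle point. Keeping the structures fixed and changing only the method, on the geometries optimised at B3LYP-D3(BJ)/def2-SVP, the saddle point's and those of the minima on both sides, the barrier in electronic energy above the reactant at its lowest located minimum in the gas phase comes to 31.0 kcal/mol at B3LYP-D3(BJ)/def2-SVP, 39.1 kcal/mol at M06-2X/def2-TZVP, 33.5 kcal/mol at PBE0-D3(BJ)/def2-TZVP and 37.7 kcal/mol at ωB97M-V/def2-TZVP. Against the geometry's own method, going from B3LYP-D3(BJ)/def2-SVP to M06-2X/def2-TZVP//B3LYP-D3(BJ)/def2-SVP, in electronic energy in the gas phase, raises the barrier, counted from the reactant at its lowest located minimum, by 8.1 kcal/mol. Likewise, going from B3LYP-D3(BJ)/def2-SVP to PBE0-D3(BJ)/def2-TZVP//B3LYP-D3(BJ)/def2-SVP, in electronic energy in the gas phase, raises the barrier, counted from the reactant at its lowest located minimum, by 2.5 kcal/mol.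

The surroundings come at the end. For acetonitrile, going from the gas phase to a conductor-like polarizable continuum model of acetonitrile at B3LYP-D3(BJ)/def2-SVP, in electronic energy, lowers the barrier, counted from the reactant at its lowest located minimum, by 1.7 kcal/mol, whereas going from the gas phase to the SMD (solvation model based on density) continuum model of acetonitrile at B3LYP-D3(BJ)/def2-SVP, in electronic energy, moves the barrier, counted from the reactant at its lowest located minimum, by 0.8 kcal/mol, which counts as about the same. For toluene, going from the gas phase to a conductor-like polarizable continuum model of toluene at B3LYP-D3(BJ)/def2-SVP, in electronic energy, moves the barrier, counted from the reactant at its lowest located minimum, by 0.9 kcal/mol, which counts as about the same, and going from the gas phase to the SMD (solvation model based on density) continuum model of toluene at B3LYP-D3(BJ)/def2-SVP, in electronic energy, moves the barrier, counted from the reactant at its lowest located minimum, by 0.2 kcal/mol, which counts as about the same.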